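Given the step `C[C@:4](c1ccc(Cl)cc1)([CH2:9][CH:5]=[CH2:1])[CH:7]=[CH2:6]>>C/[C:4](c1ccc(Cl)cc1)=[CH:7]\[CH2:6][CH2:1][CH:5]=[CH2:9]`, the forecaster thought of six reacting atoms closing up into a boat. The step drawn here, read from left to right, is a Cope rearrangement.

The drawing can be read before anything is computed. C4 is a quaternary carbon: it bears a methyl group and a chlorophenyl group, and it is bonded to two further carbons, C9 and C7. C9 is a methylene carbon joined to C5, and C5 is double-bonded to the terminal carbon C1. C7 is double-bonded to the terminal carbon C6. One bond breaks, C9-C4, and one bond forms, C1-C6, and the atoms that link them run C1, C5, C9, C4, C7, C6. In the product, C5-C9 rises to a double bond and C4-C7 rises to a double bond, and C1-C5 and C7-C6 each drop to a single bond. The methyl group and the chlorophenyl group stay on C4, which now stands at one end of a double bond. C1 and C6 end up as neighbouring methylene carbons in the middle of the chain.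

The forecaster judged C4 to be the centre that shapes the step. The forecaster reasoned that the chlorophenyl group on C4 would stabilise the partial allyl-radical character developing as C9-C4 stretches. It expected the new bond between two unsubstituted methylene carbons to form easily. The forecaster concluded that these effects should give a dissociative transition state with both changing bonds long. It guessed a length for each of them, with C1-C6 expected to be slightly the longer. For the barrier, the forecaster reasoned from the parent boat path and expected the aryl stabilisation to bring the value somewhat down. The forecaster concluded that the transition state would be central, since bond breaking and bond making should both stand roughly half way and the geometry should be balanced between the two ends.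

The discussion that follows concerns this one boat path of this one molecule. The height of the step is the natural place to begin. For the energies, the level is B3LYP-D3(BJ)/def2-TZVP//B3LYP-D3(BJ)/def2-SVP in the gas phase, the energies are given in electronic energy and a barrier is counted from the minimum at the reactant end of the path, unless something else is named. The calculation gives a 33.6 kcal/mol barrier at B3LYP-D3(BJ)/def2-TZVP//B3LYP-D3(BJ)/def2-SVP in the gas phase, in electronic energy, above the minimum at the reactant end of the path. The blind forecast of 36.0 kcal/mol for the barrier in electronic energy above the minimum at the reactant end of the path at B3LYP-D3(BJ)/def2-TZVP//B3LYP-D3(BJ)/def2-SVP in the gas phase came out 2.4 kcal/mol too high. The step as a whole comes to a -6.0 kcal/mol reaction energy at B3LYP-D3(BJ)/def2-TZVP//B3LYP-D3(BJ)/def2-SVP in the gas phase, in electronic energy, between the minima at the two ends of the path. The saddle point carries a single imaginary frequency of 418i cm-1, and the path has a single stage.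

Geometry is the next question, beginning with the bond that breaks. The optimised reactant has C9-C4 measuring 1.56 Å at the reactant end of the path, and the saddle point has C9-C4 measuring 2.32 Å at the transition state. The forecast of 2.20 Å for C9-C4 came out 0.12 Å too short, which counts as a hit. The bond that forms is taken up from its final value. The optimised product has C1-C6 measuring 1.55 Å at the product end of the path, and the saddle point has C1-C6 measuring 2.37 Å at the transition state. The forecast of 2.25 Å for C1-C6 came out 0.12 Å too short, which counts as a hit.

Bond orders and charges come next, and the charges are IAO charges and the bond orders are of Wiberg's kind, in the IAO basis, at B3LYP-D3(BJ)/def2-SVP. The two bonds at the ends of the reacting chain show a C1-C6 bond order of 0.31 at the transition state and a C9-C4 bond order of 0.34. Around the ring, the calculation shows a C5-C9 bond order of 1.47 and a C4-C7 bond order of 1.36. The two bonds drawn double in the reactant carry a C1-C5 bond order of 1.51 and a C7-C6 bond order of 1.55. The charges can be read atom by atom, each beside its starting value. The reactant has a charge of -0.23 e on C9 at the reactant end of the path, and the saddle point has a charge of -0.27 e on C9 at the transition state. For the quaternary centre, the reactant has a charge of 0.04 e on C4 at the reactant end of the path, and the saddle point has a charge of 0.02 e on C4 at the transition state.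

The motion at the saddle point can be described as well. Of the stretching of the two forming and breaking bonds in the imaginary mode, C1-C6 makes up 52%. What remains is how far each bond has come. C1-C6 has made 31% of its change in bond order at the transition state, and C9-C4 has made 64% of its change in bond order. Against the forecaster's guess that both would stand roughly half way, bond making falls short of that mark and bond breaking is past it. At the transition state, C9-C4 is further along than C1-C6. The calculation assigns the step a synchronicity of 0.65 at the transition state. On average the two forming and breaking bonds stand at 48% of their change in bond order at the transition state. The blind forecast that the transition state would be central holds: this is a central transition state. On the same geometries the more reliable ωB97M-V/def2-TZVP gives this step a barrier of 44.4 kcal/mol.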